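Look first at what sits on the reacting atoms. In `Cl[C:9]1=[CH:8]C[CH:6]=[CH:1]1` the four carbons C8, C9, C1 and C6 lie in a five-membered ring, and C9 carries a chlorine. In `O=[N+]([O-])[CH:2]=[CH2:4]` the nitro group stands on C2, and C4 is a plain methylene end. What must happen? C8-C2 forms and C6-C4 forms. C9-C1 rises to a double bond, while C8-C9, C1-C6 and C2-C4 drop to single bonds. The product is `O=[N+]([O-])[C@H:2]1[C@@H:8]2C[C@@H:6]([CH:1]=[C:9]2Cl)[CH2:4]1`, and the reacting atoms form a ring of six atoms at an endo transition state.

How high should the climb be? The forecaster reasoned that a diene locked in its ring would pay no price for getting into shape. It reasoned that the nitro group would polarize the alkene and ease the addition. The chlorine was expected to change the barrier only slightly. For the reaction energy, the forecaster argued that trading two pi bonds for two sigma bonds should release a good deal of energy, and that the two substituents would hardly matter.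

Now you need a convention: energies are given in electronic energy at ωB97M-V/def2-TZVP//B3LYP-D3(BJ)/def2-SVP in the gas phase, unless something else is named, and a barrier is counted from the separated molecules. For this saddle point the calculation gives a barrier in electronic energy above the separated molecules at ωB97M-V/def2-TZVP//B3LYP-D3(BJ)/def2-SVP in the gas phase that comes to 11.7 kcal/mol. On that climb, the blind forecast of 12.5 kcal/mol for the barrier in electronic energy above the separated molecules at ωB97M-V/def2-TZVP//B3LYP-D3(BJ)/def2-SVP in the gas phase came out 0.8 kcal/mol too high, which counts as a hit. The product side comes with a -33.7 kcal/mol reaction energy in electronic energy between the separate, relaxed molecules of the two sides at ωB97M-V/def2-TZVP//B3LYP-D3(BJ)/def2-SVP in the gas phase. The blind forecast of -36.0 kcal/mol for the reaction energy in electronic energy between the separate, relaxed molecules of the two sides at ωB97M-V/def2-TZVP//B3LYP-D3(BJ)/def2-SVP in the gas phase came out 2.3 kcal/mol too low.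

From where else can you count? The two partners form a complex, and from there you find a barrier in electronic energy above the complex of the two partners at ωB97M-V/def2-TZVP//B3LYP-D3(BJ)/def2-SVP in the gas phase that comes to 15.9 kcal/mol. At the level of the geometry itself, counted from the complex of the two partners the barrier in electronic energy at B3LYP-D3(BJ)/def2-SVP in the gas phase is 6.4 kcal/mol higher than counted from the separated molecules. The depth of the complex is no sharp number here: in a double-zeta basis close partners borrow each other's basis functions, and that lowers both the complex and the transition state by a few kcal/mol against the separated molecules.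

And what do the other levels make of the same geometries? Side by side, the barrier in electronic energy above the separated molecules in the gas phase, always with the saddle point and the minima on both sides as optimised at B3LYP-D3(BJ)/def2-SVP, comes to 5.5 kcal/mol at B3LYP-D3(BJ)/def2-SVP, 10.0 kcal/mol at B3LYP-D3(BJ)/def2-TZVP, 14.1 kcal/mol at ωB97X-D/def2-TZVP and 11.7 kcal/mol at ωB97M-V/def2-TZVP. Written as shifts, set against B3LYP-D3(BJ)/def2-SVP, B3LYP-D3(BJ)/def2-TZVP//B3LYP-D3(BJ)/def2-SVP raises the barrier, counted from the separated molecules, by 4.5 kcal/mol, both in electronic energy in the gas phase. For the other functional, set against B3LYP-D3(BJ)/def2-SVP, ωB97X-D/def2-TZVP//B3LYP-D3(BJ)/def2-SVP raises the barrier, counted from the separated molecules, by 8.6 kcal/mol, both in electronic energy in the gas phase.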